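`C[C-:2](C)[NH+:9]=[CH2:6].C[CH3:1]`

Five atoms make up the ring in which the bonds change at the saddle point: C2, N9 and C6 of `[CH2:6]=[NH+:9][C-:2](C)C`, and C1 with its hydrogen H1 of `C[CH3:1]`. As drawn, C2 carries the negative formal charge and two methyl groups, N9 carries the positive charge and one hydrogen, and C6 is a terminal methylene group joined to N9 by a double bond. Ethane offers one carbon and one of the hydrogens on it. To reach `C[CH2:1][CH2:6][NH:9][CH:2](C)C`, C1-H1 breaks, C2-H1 forms and C6-C1 forms, all in the same step, and C6-N9 drops to a single bond. The product is an open-chain secondary amine with an isopropyl group and a propyl group on nitrogen.

The saddle point and the minima on both sides were optimised at B3LYP-D3(BJ)/def2-SVP in the gas phase; every other level enters as a single point on those structures. Two questions remain open. How high is the barrier at the level of the geometries, and what do the other levels give for the same stationary points? On the convention, barriers are counted from the separated molecules; unless something else is named they are given in electronic energy, in the gas phase, at B3LYP-D3(BJ)/def2-SVP.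

For the insertion into the C1-H1 bond the calculation finds a barrier of 35.8 kcal/mol in electronic energy above the separated molecules at B3LYP-D3(BJ)/def2-SVP in the gas phase. The next level in the series yields a barrier of 41.8 kcal/mol in electronic energy above the separated molecules at B3LYP/def2-SVP//B3LYP-D3(BJ)/def2-SVP in the gas phase. The remaining level yields a barrier of 37.7 kcal/mol in electronic energy above the separated molecules at ωB97M-V/def2-TZVP//B3LYP-D3(BJ)/def2-SVP in the gas phase.

What is shown is a spread for this one saddle point and nothing beyond it. As to the dispersion term, at B3LYP-D3(BJ)/def2-SVP, in electronic energy, the D3(BJ) dispersion term lowers the barrier, counted from the separated molecules, by 6.0 kcal/mol. As to the remaining level, going from B3LYP-D3(BJ)/def2-SVP to ωB97M-V/def2-TZVP//B3LYP-D3(BJ)/def2-SVP, in electronic energy in the gas phase, raises the barrier, counted from the separated molecules, by 1.9 kcal/mol.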